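`CCC(=O)[C:2]1=[CH:6][C@:7](C)([C:5](C)=O)[CH:3]=[CH:1]1`

I start with the ring as drawn. It has five carbons: C2, C6, C7, C3 and C1. C7 carries a methyl group and an acetyl group, whose carbonyl carbon is C5. C2 carries a propionyl group. C6 and C3 flank C7, and each is an alkene carbon of the ring. I write the step down: `CCC(=O)[C:2]1=[CH:6][C@:7](C)([C:5](C)=O)[CH:3]=[CH:1]1>>CCC(=O)[C:2]1=[CH:1][C@@H:3]([C:5](C)=O)[C:7](C)=[CH:6]1`. C5-C7 breaks and C5-C3 forms. C7-C6 and C1-C2 each rise to a double bond. C3-C1 and C2-C6 each drop to a single bond. As drawn, from left to right, this step is a [1,5]-sigmatropic shift of an acyl group around a cyclopentadiene ring.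

Now I ask how high the climb is. The forecaster pictured C5 bridging C7 and C3. It reasoned that the carbonyl could accept electron density in that bridge. The forecaster judged that a strong sigma bond would break with only partial repayment from the new bond. It assumed that no polar assistance would be available. Then the end of the step. The forecaster reasoned that a quaternary carbon would become an alkene carbon bearing the methyl group. The extra alkyl substitution on the double bond should make the product more stable than the reactant.

I fix my convention. Unless something else is named, an energy here is an electronic energy at ωB97M-V/def2-TZVP on geometries from B3LYP-D3(BJ)/def2-SVP in the gas phase and a barrier is counted from the reactant at its lowest located minimum. The calculation gives a barrier of 27.9 kcal/mol above the reactant at its lowest located minimum, in electronic energy at ωB97M-V/def2-TZVP//B3LYP-D3(BJ)/def2-SVP in the gas phase. The blind forecast of 33.0 kcal/mol for the barrier in electronic energy above the reactant at its lowest located minimum at ωB97M-V/def2-TZVP//B3LYP-D3(BJ)/def2-SVP in the gas phase lies 5.1 kcal/mol over the calculated value.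

I go through the kinds of energy, one at a time. Zero-point energy comes first, with a barrier of 26.6 kcal/mol above the reactant at its lowest located minimum, in electronic energy with zero-point energy at ωB97M-V/def2-TZVP//B3LYP-D3(BJ)/def2-SVP in the gas phase. Enthalpy stands at a barrier of 26.6 kcal/mol above the reactant at its lowest located minimum, in enthalpy at ωB97M-V/def2-TZVP//B3LYP-D3(BJ)/def2-SVP in the gas phase. Free energy comes to a barrier of 26.9 kcal/mol above the reactant at its lowest located minimum, in free energy (harmonic, 1 M) at ωB97M-V/def2-TZVP//B3LYP-D3(BJ)/def2-SVP in the gas phase.

Low modes need a word. Grimme's treatment places each vibration's entropy between that of a harmonic oscillator and that of a free rotor, closer to the rotor the softer the vibration, while zero-point energy and enthalpy stay harmonic. That treatment yields a barrier of 26.7 kcal/mol above the reactant at its lowest located minimum, in free energy (low modes after Grimme, 1 atm) at ωB97M-V/def2-TZVP//B3LYP-D3(BJ)/def2-SVP in the gas phase.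

Now I keep the geometries and change the method. With the saddle point and the minima on both sides kept as optimised at B3LYP-D3(BJ)/def2-SVP, the barrier in electronic energy above the reactant at its lowest located minimum in the gas phase comes to 25.0 kcal/mol at B3LYP-D3(BJ)/def2-SVP, 25.0 kcal/mol at B3LYP/6-31G(d), 26.4 kcal/mol at M06-2X/6-311+G(d,p), 24.4 kcal/mol at PBE0-D3(BJ)/def2-TZVP and 27.9 kcal/mol at ωB97M-V/def2-TZVP.

Continuum solvent comes last. Going from the gas phase to the SMD (solvation model based on density) continuum model of acetonitrile at B3LYP-D3(BJ)/def2-SVP, in electronic energy, lowers the barrier, counted from the reactant at its lowest located minimum, by 1.8 kcal/mol.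

I finish where the step leads. The path ends at a reaction energy of -3.7 kcal/mol between the minima at the two ends of the path, in electronic energy at ωB97M-V/def2-TZVP//B3LYP-D3(BJ)/def2-SVP in the gas phase. The calculation adds a reaction energy of -2.3 kcal/mol between the reactant and the product, each at its lowest located minimum, in electronic energy at ωB97M-V/def2-TZVP//B3LYP-D3(BJ)/def2-SVP in the gas phase. The blind forecast of -5.0 kcal/mol for the reaction energy in electronic energy between the reactant and the product, each at its lowest located minimum at ωB97M-V/def2-TZVP//B3LYP-D3(BJ)/def2-SVP in the gas phase lies 2.7 kcal/mol under the calculated value.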